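Let us put the two partners on the board. On the left is `O/[CH:4]=[CH:7]/O`, a two-carbon chain in which C4 and C7 are joined by a double bond and both carbons carry a hydroxyl group. On the right is `N[CH:6]=[O:2]`, where C6 bears an amino group and is doubly bonded to O2. The product we draw beneath them is `N[C@@H:6]1[O:2][C@@H:7](O)[C@@H:4]1O`, a ring of four atoms: C6, O2, C7 and C4.

We read the changes straight off the drawings. C6-C4 forms, and O2-C7 forms, so the ring closes. C7-C4 drops to a single bond. C6-O2 drops to a single bond as well. The three substituents stay on their carbons. At the saddle point the reacting atoms themselves make a ring of four atoms.

How high is the climb for such a closure, and what can we say about it while we hold only the drawings? We look for relatives that make the same bonds.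

The class is defined by the bonds that form and change their bond order (C6-C4 and O2-C7 form, and C7-C4 and C6-O2 change their bond order), by two reactant molecules and by the RGD1 data set, computed anew at B3LYP-D3(BJ)/def2-SVP; nothing else is shared by rule. The numbers of the class are counted over 40 of the reactions of this class from the RGD1 data set that we have computed anew, each with a path of our own that joins its two ends.

To speak of energies we fix our convention once: the level is ωB97M-V/def2-TZVP//B3LYP-D3(BJ)/def2-SVP in the gas phase and the energies are given in electronic energy, unless something else is named; a barrier is counted from the complex of the two partners. With that settled, we write down as our anchor a median barrier of the class of 58.0 kcal/mol in electronic energy above the complex of the two partners. Where does the upper end of the spread lie? There the count has a 90th-percentile barrier of the class of 71.6 kcal/mol. And what do these closures cost or return between the two ends of the path? Here the count brings a median reaction energy of the class of 8.9 kcal/mol in electronic energy.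

Now we turn the card on our own pair of molecules. As for the barrier, the class card's estimate of 57.3 kcal/mol for the barrier in electronic energy above the complex of the two partners at ωB97M-V/def2-TZVP//B3LYP-D3(BJ)/def2-SVP in the gas phase, made without this reaction, came out 2.4 kcal/mol too low. How good is this way of estimating across the set? The test made on the card itself yields a mean absolute error of 12.3 kcal/mol for the card's own estimate of the barrier in electronic energy (the median of the other members), each member left out in turn.

Next, our reaction's own numbers go beside that. The calculation finds a barrier of 59.7 kcal/mol in electronic energy above the complex of the two partners at ωB97M-V/def2-TZVP//B3LYP-D3(BJ)/def2-SVP in the gas phase. For the balance between the ends of the path we note a reaction energy of 4.8 kcal/mol in electronic energy between the minima at the two ends of the path at ωB97M-V/def2-TZVP//B3LYP-D3(BJ)/def2-SVP in the gas phase. Where along the path does the saddle point sit? In the calculation, this is an early transition state.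

That leaves the geometry of the two new bonds. How long are they at the saddle points of the relatives? The set shows a median C6-C4 length of 1.84 Å at the transition states of the class and a median O2-C7 length of 2.13 Å. Toward the long end of the carbon-carbon distances we find a 90th-percentile C6-C4 length of 2.07 Å. Applied to our case, the class card's estimate of 1.83 Å for C6-C4 at the transition state, made without this reaction, came out 0.16 Å too short. For the other new bond, the class card's estimate of 2.14 Å for O2-C7 at the transition state, made without this reaction, came out 0.14 Å too long. The optimised saddle point of our own reaction has 1.99 Å for C6-C4 and 2.00 Å for O2-C7 at the transition state.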